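How high is the barrier for the saturated ring of this compound to leave its resting shape? Here is the drawing, the same at both ends of the step, with no bond made or broken along the way.

`C1(C)(C)CCC(C)(C)c2cc(c(cc21)C)Cc1ccc(C(=O)N[CH2:2][C@H:4]2[CH2:7][CH2:3][C@@H:5]([CH2:1][CH2:9]2)[C:6]([NH2:8])=O)o1`

The motion is a cyclohexane ring moving out of its chair. The ring in question is C4-C7-C3-C5-C1-C9, a carbocycle with bare methylene groups at C7, C3, C1 and C9. A neural network potential named OrbMol v2 yielded the coordinates and energies. The substituents hang from C4 and C5, which face each other across the ring.

C4 carries C2, a methylene that leads through an amide nitrogen to a carbonyl on a furan. Beyond the furan, another methylene reaches a benzene ring bearing a methyl group. That benzene ring is fused to a saturated ring with paired methyl groups on both carbons beside the fusion. C5 carries C6, the carbonyl carbon of a primary amide whose nitrogen is N8. The arm on C4 therefore holds the whole aromatic end of the compound, while the arm on C5 stops at the amide.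

The drawing leaves several things open. Where do C2 and C6 stand in the chair? What shape does the ring reach? Does anything turn along with the ring? How much deeper does the pucker go? What does it cost to come back?

C2 on C4 is equatorial and C6 on C5 is equatorial in the starting chair. The two minima are a chair and a twist-boat. A turn about C5-C6 comes with the motion. The ring's puckering amplitude moves from 0.58 Å through 0.58 Å at the top to 0.79 Å. The potential imitates ωB97M-V/def2-TZVPD. Now for the energies of this step.

Energies are gas-phase electronic energy, measured from the starting minimum, except where stated. The way up crosses a saddle point 11.1 kcal/mol above the start in electronic energy, and the same step carries a barrier of 12.0 kcal/mol in free energy at 298 K, low modes after Grimme. The path started from a single starting conformer. The second minimum sits 6.2 kcal/mol above the first in electronic energy. The free energy of the step at 298 K comes to 6.8 kcal/mol. The twist-boat then faces a return barrier of 4.9 kcal/mol in electronic energy. This is the first leg of a ring inversion; the way on to the other chair was not computed.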